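Student: What does this reaction do, `C/[CH:2]=[N:5]/O.C=[C:8](C)[NH2:9]>>C=[C:8](C)[N:5](O)[C@H:2](C)[NH2:9]`, and how far can somebody get by looking at the structures alone?

Tutor: On seeing the two structures, the forecaster thought that a ring of four reacting atoms would be awkward for the orbitals. Before we follow that thought, let us read the drawing together, one atom at a time. Partner A is `C/[CH:2]=[N:5]/O`, which bears C2 and N5, and partner B is `C=[C:8](C)[NH2:9]`, which bears C8 and N9. In the product, the hydroxyl group stays on N5 and the methyl group stays on C2. C8 keeps its methyl group and its methylene end, and the amino group now stands on C2. The drawing asks for two new bonds, N9-C2 and C8-N5, and for one broken bond, C8-N9, and C2-N5 drops to a single bond.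

Now back to the forecaster's line of thought. The forecaster reasoned that N9 would act as a nucleophile toward the electrophilic carbon C2. It expected that contact to be the more advanced one at the saddle point. The forecaster argued that loss of N9 from C8 would be resisted by conjugation of the amino group with the carbon-carbon double bond. It assumed that C8 would become carbocation-like only on the arrival of N5. That reasoning should leave C8-N9 stretched, with the forming N9-C2 bond somewhat shorter than the stretched one. The forecaster judged that neutral partners in a four-membered ring would offer no special stabilisation to the barrier. The forecaster concluded that the transition state would be central on the path.

Now the calculation, one question at a time. Is there an intermediate to stop at on the way across? The path runs in one stage. So there is one saddle point to look at, and its geometry comes next.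

Start with the new bond on C2. The product end holds an N9-C2 distance of 1.46 Å at the product end of the path, and the saddle point holds an N9-C2 distance of 1.56 Å at the transition state. The forecast of 1.75 Å for N9-C2 came out 0.19 Å too long.

Turn then to the bond that has to break. The path sets out from a C8-N9 distance of 1.39 Å at the reactant end of the path, and the optimised saddle point has a C8-N9 distance of 1.55 Å at the transition state. The forecast of 1.85 Å for C8-N9 came out 0.30 Å too long.

The third changing contact belongs in the same picture. The saddle point shows a C8-N5 distance of 1.88 Å, and the product has a C8-N5 distance of 1.42 Å at the product end of the path.

With the geometry in hand, we can ask what it costs. The level is ωB97M-V/def2-TZVP//B3LYP-D3(BJ)/def2-SVP in the gas phase and the energies are given in electronic energy, unless something else is named; a barrier is counted from the complex of the two partners. What do the two partners pay to take up the saddle-point shape? The electronic distortion energy of partner A at B3LYP-D3(BJ)/def2-SVP in the gas phase, 38.6 kcal/mol, is larger than that of partner B, 23.2 kcal/mol. Once both are distorted, the pair shows an electronic interaction energy of -6.0 kcal/mol between the two distorted partners at the transition state at B3LYP-D3(BJ)/def2-SVP in the gas phase.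

Where do the two ends of the path stand relative to each other? For the whole exchange the calculation gives a reaction energy of 3.7 kcal/mol in electronic energy between the minima at the two ends of the path at ωB97M-V/def2-TZVP//B3LYP-D3(BJ)/def2-SVP in the gas phase.

And how high is the saddle point itself? With the saddle point and the minima on both sides kept as optimised at B3LYP-D3(BJ)/def2-SVP, the barrier in electronic energy above the complex of the two partners in the gas phase comes to 66.3 kcal/mol at B3LYP-D3(BJ)/def2-SVP, 65.2 kcal/mol at M06-2X/def2-TZVP and 64.2 kcal/mol at ωB97M-V/def2-TZVP. The blind forecast of 42.0 kcal/mol for the barrier in electronic energy above the complex of the two partners at ωB97M-V/def2-TZVP//B3LYP-D3(BJ)/def2-SVP in the gas phase came out 22.2 kcal/mol too low.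

One question remains: what does the saddle point look like in terms of charge and bonding? The charges are IAO charges and the bond orders are of Wiberg's kind, in the IAO basis, at B3LYP-D3(BJ)/def2-SVP. Look at the charge between the two molecules to begin with. Partner A has taken up 0.19 e of charge at the transition state, and partner B has given up 0.19 e of charge at the transition state. The amino nitrogen carries -0.48 e on N9 at the reactant end of the path and -0.25 e on N9 at the transition state. The nitrogen of partner A carries -0.13 e on N5 at the reactant end of the path and -0.28 e on N5 at the transition state.

Now the bonds themselves. The saddle point has a bond order of 0.83 for N9-C2, a bond order of 0.50 for C8-N5 and a bond order of 0.84 for C8-N9. The drawn double bond between the carbon and nitrogen of partner A stands at a bond order of 1.05 for C2-N5.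

Set each of these against its two ends of the path. N9-C2 has made 82% of its change in bond order, C8-N5 has made 47% of its change in bond order, and C8-N9 has made 28% of its change in bond order. Along the path N9-C2 changes before C8-N9. On average the three forming and breaking bonds stand at 53% of their change in bond order at the transition state. The blind forecast that the transition state would be central holds: the transition state is central.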